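What can be read off the structures as drawn is which groups sit on the reacting atoms and next to them, and the step reads `[H]/[N:6]=[CH:9]\C.C=[C:5](C)[CH:1](N)[NH2:2]>>[H]/[N:2]=[CH:1]\N.C=[C:5](C)[CH:9](C)[NH2:6]`. Its class: steps of two public data sets, computed anew, in which bonds between the same elements form, break and change their order in the same pattern.

Take the left-hand side of the arrow. The molecule `[H]/[N:6]=[CH:9]\C` is the imine of acetaldehyde: C9 bears a hydrogen and a methyl group and is doubly bonded to N6, and N6 bears one hydrogen. The partner, `C=[C:5](C)[CH:1](N)[NH2:2]`, carries two amino groups on one carbon, C1. One of these has N2 as its nitrogen, which bears H2 and a second hydrogen. The other amino group is in none of the bonds that change. C1 also bears a hydrogen and is singly bonded to C5. C5 is an alkene carbon, with a methyl group and a double bond to a methylene end, and that double bond is drawn on both sides of the arrow.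

Two bonds form, two break, and two more change their order. C5-C9 forms, joining the alkene carbon of the diamine to the imine carbon. C1-C5 breaks. H2 passes from N2 to N6: N2-H2 breaks and H2-N6 forms. C1-N2 rises to a double bond, and C9-N6 drops to a single bond. At the saddle point the reacting atoms C1, C5, C9, N6, H2 and N2 form a ring of six atoms.

The products are formamidine, `[H]/[N:2]=[CH:1]\N`, in which C1 keeps its hydrogen and its second amino group, and the allylic amine `C=[C:5](C)[CH:9](C)[NH2:6]`, in which C9 now bears the alkenyl group through C5 and N6 is an amino nitrogen holding the former H2.

Gas phase, electronic energies, barriers from the separated molecules; the geometries come from B3LYP-D3(BJ)/def2-SVP. This step's barrier is 58.5 kcal/mol at B3LYP/def2-SVP and 51.0 kcal/mol at B3LYP-D3(BJ)/def2-SVP: it moves by -7.5 kcal/mol. That move has a median of -7.2 kcal/mol in its class (88 steps computed alike) and runs from -8.4 kcal/mol to -5.7 kcal/mol in eight of ten: this step lies inside that span. In eight of ten or more of these steps the class's median, added to the barrier at B3LYP/def2-SVP, gave the barrier at B3LYP-D3(BJ)/def2-SVP to within 1.5 kcal/mol: on a next step of the class computed alike allow for that much. On this step itself 58.5 kcal/mol with the median added gives 51.3 kcal/mol, 0.3 kcal/mol from the 51.0 kcal/mol at B3LYP-D3(BJ)/def2-SVP: within that allowance; without the median added the miss is 7.5 kcal/mol; this step is itself among the 88 steps counted.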